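`CC(C)(C)[CH:8]=[N+:6]=[N-:2].CS[CH:5]=[CH2:1]`

The ring to watch holds five reacting atoms at the saddle point, C8, N6, N2, C1 and C5 in that order around, and it comes from this reaction: `CC(C)(C)[CH:8]=[N+:6]=[N-:2].CS[CH:5]=[CH2:1]>>CS[C@H:5]1[C@H:8](C(C)(C)C)[N:6]=[N:2][CH2:1]1`. On the left stand two partners, the diazo compound `CC(C)(C)[CH:8]=[N+:6]=[N-:2]` and the vinyl sulfide `[CH2:1]=[CH:5]SC`. The diazo compound brings three atoms in a row: C8, which carries a tert-butyl group and one hydrogen, then N6 with a formal plus charge, then N2 at the end with a formal minus charge. The vinyl sulfide brings two atoms: C5, which carries the methylthio group and one hydrogen, and C1, a methylene end.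

Which end of one partner meets which end of the other? The product `CS[C@@H:5]1[CH2:1][N:2]=[N:6][C@H:8]1C(C)(C)C` shows it. C8 is bonded to C5 and N2 is bonded to C1, so the carbon with the tert-butyl group stands next to the carbon with the methylthio group, and the end nitrogen is bonded to the methylene carbon. Two bonds form in the same step, C8-C5 and N2-C1. C8-N6 drops to a single bond, and C5-C1 drops to a single bond. N6 and N2 are drawn with a double bond on both sides of the arrow, and the product carries no formal charges. The product is a five-membered ring of three carbons and two nitrogens. Nothing leaves: both nitrogens stay in the ring, and no hydrogen changes its carbon. C5 and C8 each end up with four different groups.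

How high is the barrier to closing this ring?

No structure was relaxed in a solvent: each number there rests on single points at the gas-phase geometries and is set against the gas phase; energies are electronic, at B3LYP-D3(BJ)/def2-SVP, the barrier counted from the complex of the two partners; 0.5 kcal/mol or less counts as about the same. The calculation gives this ring closure a barrier of 19.5 kcal/mol in the gas phase. With the conductor-like model, acetonitrile lowers the barrier by 0.5 kcal/mol; toluene lowers it by 0.3 kcal/mol: both count as about the same as in the gas phase. The methylthio group stays on C5 through the step. With SMD, acetonitrile lowers the barrier by 1.0 kcal/mol; toluene lowers it by 0.7 kcal/mol. The tert-butyl group stays on C8 through the step. Which of the two continuum models is used, the conductor-like one or SMD, moves the barrier by no more than 0.5 kcal/mol for either solvent. By charge is meant the IAO charge. The labelled atoms are C8, N6 and N2 of the diazo unit and C5 and C1 of the vinyl unit; at them C8-C5 and N2-C1 form, and C8-N6 and C5-C1 drop to single bonds. At the transition state the labelled atoms bear 0.31 e less charge, signs aside, than at the reactant end of the path. Of every 100 steps computed alike whose labelled atoms bear over 0.10 e less charge, signs aside, at the transition state, acetonitrile in the conductor-like model lowers the barrier in 31, leaves it about the same in 36 and raises it in 33: this step is one of the 36 with about the same barrier; in SMD acetonitrile lowers this step's barrier.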